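Exam question: for the reaction `[CH2:3]=[CH2:6].C=[N+:7](N(C)N)[O-:2]>>[O:2]1[CH2:3][CH2:6]1.C=[N:7]N(C)N`, which bonds change, how high is the barrier, and how does the path run from the reactant end to the product end?

Answer. In the partner `C=[N+:7]([O-:2])N(C)N`, O2 is a terminal atom with a formal negative charge, and its one neighbour is N7. N7 carries the formal positive charge and has three neighbours: O2, a methylene carbon joined by a double bond, and a second nitrogen. That second nitrogen bears a methyl group and an amino group. In the other partner, `[CH2:3]=[CH2:6]`, C3 and C6 are the two methylene ends of a double bond, and each bears two hydrogens and nothing else.

The products show what has to change. `[CH2:6]1[CH2:3][O:2]1` is a three-membered ring of one oxygen and two carbons. `C=[N:7]N(C)N` has the skeleton of the reactant `C=[N+:7]([O-:2])N(C)N` minus the oxygen, and its formal charges are gone. The list of bonds can be read off from this: C6-O2 forms, C3-O2 forms, O2-N7 breaks, and C6-C3 drops to a single bond. One oxygen atom passes from a nitrogen to a pair of carbons.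

Four questions stay open. How high is the barrier? Does the path run in one stage or in several? Where on the path does the transition state lie? And do the bonds change together or one after the other?

The atom to watch along the path is O2, with its distances to C3 and C6 and its bond to N7. Charges are IAO charges and bond orders are Wiberg bond orders in the IAO basis. Unless something else is named, an energy here is an electronic energy at B3LYP-D3(BJ)/def2-SVP in the gas phase, and a barrier is counted from the complex of the two partners.

Start from the reactant end and look at these three bonds around O2. In the calculation, 6% into the stretch of the path in which the bonds change, the electronic energy at B3LYP-D3(BJ)/def2-SVP in the gas phase stands at 27.1 kcal/mol above the complex of the two partners; C6-O2 is 2.37 Å long (bond order 0.04), C3-O2 is 2.28 Å long (0.05), O2-N7 is 1.38 Å long (1.16).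

The next place to look is the saddle point of the path, and there again at the same three bonds. Along the computed path, 46% into that stretch the energy stands at 54.3 kcal/mol; C6-O2 is 2.06 Å long (bond order 0.35), C3-O2 is 1.96 Å long (0.38), O2-N7 is 1.76 Å long (0.55).

At 46% of that stretch the path is not yet at its end: the energy there lies 76.9 kcal/mol above the minimum at the product end of the path. The reaction comes out with a -22.6 kcal/mol reaction energy in electronic energy between the minima at the two ends of the path at B3LYP-D3(BJ)/def2-SVP in the gas phase.

How high is the barrier, then? For this step the calculation gives a barrier in electronic energy above the complex of the two partners at B3LYP-D3(BJ)/def2-SVP in the gas phase that comes to 54.3 kcal/mol, and beside it stands a barrier in electronic energy above the complex of the two partners at ωB97M-V/def2-TZVP//B3LYP-D3(BJ)/def2-SVP in the gas phase that comes to 55.2 kcal/mol.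

The position of the saddle point comes next: the transition state comes at 46% of the stretch of the path in which the bonds change, and judged by how far the bond changes have come, the transition state is central.

The sequence of the bond changes is the next question. In the computed path, along the path C6-O2 lags behind O2-N7. Each bond has its own mark on the path: O2-N7 is half changed at 39% of the stretch of the path in which the bonds change, C6-O2 is half changed at 56% of that stretch, and C3-O2 is half changed at 53% of that stretch. For the two new bonds to the oxygen, at the transition state, C3-O2 and C6-O2 are about equally far along.

As for the number of stages, the path runs in one stage.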